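How high is the barrier when this amide swings over, and what carries the cost? Here is the drawing, `n1c(-c2c3[nH:3][c:8]([n:5]c3cc(-c3cc(cnc3)F)c2)[NH:4][C:6](=[O:2])[CH2:1]NC)nccc1`, and all of it gets read from the carbonyl outward. The neural network potential OrbMol v2 supplied both energies and geometries. At the centre stands C6, holding O2, C1 and N4, while N4 carries H4 and C8. What happens here is a rotation around the carbon-nitrogen bond in an N-aryl amide. On the chain side, C1 is a methylene group bearing a methylamino group. On the ring side, C8 belongs to the imidazole part of a benzimidazole, and its neighbours are N5 and the ring nitrogen that holds H3. The benzene ring of that fused system carries a pyrimidine ring and a fluoropyridine ring, with the pyrimidine on the carbon beside the ring fusion on the H3 side. The side of O2 is held by C8 in the form it leaves and by H4 in the form it reaches.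

The drawing leaves several things open. Does N4 stay in one plane on the way up? What happens to C6-N4 at the top? Does the contact from H3 to O2 survive? Does the benzimidazole stay in line with the amide? OrbMol v2 aims to copy ωB97M-V with def2-TZVPD.

Start with the torsions. The dihedral angle O2-C6-N4-H4 runs from about 180° through 80° at the saddle to about 0°. The torsion O2-C6-N4-C8 goes from about 0° in the form it leaves to -57° in the transition state and to about 180° in the form it reaches. At the transition state both groups on N4 lean toward O2, one on each face of the carbonyl plane. Now the bonds and the nitrogen. At the saddle point C6-N4 comes to 1.46 Å; it is 1.37 Å in the form it leaves and 1.39 Å in the form it reaches. The total of the bond angles around N4 reads about 345° in the transition state, against 360° in the form it leaves and 360° in the form it reaches. C6-O2 goes from 1.22 Å through 1.19 Å at the saddle to 1.21 Å. C6-C1 measures 1.51 Å in the transition state, against 1.53 Å in the form it leaves and 1.52 Å in the form it reaches. Then the ring side. In the form it leaves the contact H3···O2 is 2.1 Å, at the transition state 4.5 Å, in the form it reaches 4.8 Å. A turn about N4-C8 comes with the motion. At the saddle point the tilt about N4-C8, counted from flat, comes to about 35°; it is about 0° in the form it leaves and about 10° in the form it reaches. Gas-phase electronic energy is meant, measured from the starting minimum. The climb from the starting form costs a 19.5 kcal/mol barrier. The path was traced from a single initial conformer. The second minimum sits 5.5 kcal/mol above the first. From that second form the path has a barrier of 14.0 kcal/mol for the way back. Just one of the two paths over the top was computed.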